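Let us begin with the bonds, and you can follow them on the labelled reaction `O=[C:7]1[C@@H]2C[CH2:8][N:1]2[CH2:9]1>>O=[CH:7][C@@H]1C[CH:8]=[N+:1]1[CH2-:9]`. Three changes are drawn. C7-H8 forms. C7-C9 breaks. C8-H8 breaks. What does that mean for the skeleton? In the reactant `O=[C:7]1[CH2:9][N:1]2[CH2:8]C[C@@H]12` the carbonyl carbon C7 is a ring member, joined to the methylene carbon C9, and C9 in turn is joined to the nitrogen N1. The same nitrogen carries C8, the carbon that holds H8. Once C7 is cut free of C9 and has taken up H8, it is the carbon of an aldehyde group hanging on the remaining four-membered ring, as you see in the product `[CH2-:9][N+:1]1=[CH:8]C[C@H]1[CH:7]=O`. There N1 is drawn with a positive formal charge and a double bond to C8, and C9 is left as a methylene end with a negative formal charge.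

Which atoms have to come together at the saddle point? Go round them: H8, C8, N1, C9, C7. At the saddle point these reacting atoms form a ring of five atoms, and the hydrogen passes across it from one carbon to the other.

Now you need an energy, and an energy always belongs to a level. The convention for today: energies are given in electronic energy at B3LYP-D3(BJ)/def2-SVP in the gas phase, unless something else is named, and a barrier is counted from the minimum at the reactant end of the path. The saddle point and the minima on both sides of it were optimised at that level, and every other level only re-evaluates the energy on those structures.

Two questions are open. How high is the climb at each level? And how many kilocalories does the number move when you exchange one level for another?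

Take the barriers, one level after another; keeping the structures of the saddle point and of the minima on both sides as B3LYP-D3(BJ)/def2-SVP gave them, the barrier in electronic energy above the minimum at the reactant end of the path in the gas phase is 56.5 kcal/mol at B3LYP-D3(BJ)/def2-SVP, 56.4 kcal/mol at B3LYP/def2-SVP, 60.7 kcal/mol at M06-2X/def2-TZVP and 61.7 kcal/mol at ωB97M-V/def2-TZVP.

What about the reaction energy? At the level of the geometries the calculation gives a reaction energy of 20.0 kcal/mol in electronic energy between the minima at the two ends of the path at B3LYP-D3(BJ)/def2-SVP in the gas phase. With the dispersion term left out it gives a reaction energy of 19.7 kcal/mol in electronic energy between the minima at the two ends of the path at B3LYP/def2-SVP//B3LYP-D3(BJ)/def2-SVP in the gas phase. Next comes a reaction energy of 24.7 kcal/mol in electronic energy between the minima at the two ends of the path at M06-2X/def2-TZVP//B3LYP-D3(BJ)/def2-SVP in the gas phase. The fourth level yields a reaction energy of 28.7 kcal/mol in electronic energy between the minima at the two ends of the path at ωB97M-V/def2-TZVP//B3LYP-D3(BJ)/def2-SVP in the gas phase.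

Now back to the barrier and its shifts against the level of the geometries, in the same order. What does the dispersion term do? The calculation says that at B3LYP-D3(BJ)/def2-SVP, in electronic energy, the D3(BJ) dispersion term moves the barrier, counted from the minimum at the reactant end of the path, by 0.1 kcal/mol, which counts as about the same. For the next level, going from B3LYP-D3(BJ)/def2-SVP to M06-2X/def2-TZVP//B3LYP-D3(BJ)/def2-SVP, in electronic energy in the gas phase, raises the barrier, counted from the minimum at the reactant end of the path, by 4.2 kcal/mol. And for the remaining one, going from B3LYP-D3(BJ)/def2-SVP to ωB97M-V/def2-TZVP//B3LYP-D3(BJ)/def2-SVP, in electronic energy in the gas phase, raises the barrier, counted from the minimum at the reactant end of the path, by 5.2 kcal/mol.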